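Student: What happens to the hydrogen on boron in this adduct, and how high is the barrier it has to cross?

Tutor: Let us begin at the reactant end of the path, where every bond is as drawn on the left of this reaction: `C[BH-:7](C)[O+:2]=[CH:3]Cc1ccoc1>>C[B:7](C)[O:2][CH2:3]Cc1ccoc1`

As drawn, from left to right, this step is a hydride shift from boron to carbon in the Lewis adduct of a borane and a carbonyl compound.

Take the left side slowly. B7 carries two methyl groups and H7, and it is bonded to O2. O2 is joined to C3 by a double bond. C3 carries a hydrogen of its own and a methylene group, and that methylene group leads on to the ring. The ring at the far end of the molecule has five atoms, one of them oxygen, and it is drawn alike on both sides.

Now read the right side in the same way. B7 carries its two methyl groups and O2, and H7 is gone from it. The former H7 is bonded to C3, which now carries two hydrogens and the methylene group. O2 is joined to C3 by a single bond.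

When we talk about bonds from here on, bond orders are Wiberg bond orders in the IAO basis and charges are IAO charges. Set the two sides next to each other and the drawing asks for this: H7-C3 forms, B7-H7 breaks, and C3-O2 drops to a single bond. What the drawing leaves open, we will ask as we walk along the path. For the energies, what follows is electronic energy at B3LYP-D3(BJ)/def2-SVP in the gas phase wherever nothing else is named, with each barrier counted from the minimum at the reactant end of the path.

Where on the path does the transition state lie?

The transition state lies at 18% of the stretch of the path in which the bonds change. The atoms to look at there are H7, B7 and C3. 18% into the stretch of the path in which the bonds change, the electronic energy at B3LYP-D3(BJ)/def2-SVP in the gas phase stands at 10.9 kcal/mol above the minimum at the reactant end of the path; H7-C3 is 1.93 Å long (bond order 0.10), B7-H7 is 1.25 Å long (0.80).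

How high is the barrier you asked about?

The calculation finds a barrier in electronic energy above the minimum at the reactant end of the path at B3LYP-D3(BJ)/def2-SVP in the gas phase that comes to 10.9 kcal/mol. Right beside it stands a barrier in electronic energy above the minimum at the reactant end of the path at ωB97M-V/def2-TZVP//B3LYP-D3(BJ)/def2-SVP in the gas phase that comes to 9.8 kcal/mol.

How far have the forming and breaking bonds come at the transition state?

The two forming and breaking bonds have made 13% of their change in bond order at the transition state, on average: by that measure (under 40% early, over 60% late) it is early; where it lies on the way, in per cent of the stretch, is another measure. The path runs in two stages through a single transition state, with no minimum between them.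

Keep your eye on H7-C3 and B7-H7 as we walk on toward the right side of the reaction. 77% into the stretch of the path in which the bonds change, the electronic energy at B3LYP-D3(BJ)/def2-SVP in the gas phase stands at 17.7 kcal/mol below the minimum at the reactant end of the path; H7-C3 is 1.14 Å long (bond order 0.78), B7-H7 is 1.71 Å long (0.12). The point at 77% of that stretch is not the path's end: its energy stands 28.7 kcal/mol above the minimum at the product end of the path. The step as a whole has a reaction energy of -46.4 kcal/mol in electronic energy between the minima at the two ends of the path at B3LYP-D3(BJ)/def2-SVP in the gas phase.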